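`C[C:2](=[O:3])[C@H:6](c1cccnc1)[SiH:8](C)C>>C/[C:2]([O:3][SiH:8](C)C)=[CH:6]/c1cccnc1`

`CCC[C@H:6]([C:2](C)=[O:3])[SiH:8](C)C>>CCC/[CH:6]=[C:2](/C)[O:3][SiH:8](C)C`

Each of the two reactions drawn here, read from left to right, is a 1,3-shift of a silyl group from carbon to oxygen.

The single change between the two structures is the group on C6: a 3-pyridyl ring in the 3-pyridyl member, a straight propyl chain in the propyl member. The rest of the two reactants is drawn alike. Each is a methyl ketone in which C2 carries a methyl group, is double-bonded to O3 and is joined to C6. C6 bears one hydrogen, the varied group and a dimethylsilyl group, whose silicon, Si8, holds two methyl groups and one hydrogen. In both reactions Si8-O3 forms and Si8-C6 breaks. C6-C2 rises to a double bond, and C2-O3 drops to a single bond. The varied group stands directly on C6, an atom that loses its bond to silicon and becomes one end of the new double bond. In the 3-pyridyl member the group is attached through a ring carbon, and one further ring carbon separates that atom from the ring nitrogen. Each product is a silyl enol ether: O3 carries the dimethylsilyl group, C2 keeps its methyl group, and C6 keeps its hydrogen and the varied group.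

Gaps of 1.0 kcal/mol or less are left uncalled; a barrier means, for both members, the height above the reactant at its lowest located minimum; all barriers here come from one level, B3LYP-D3(BJ)/def2-SVP, in the gas phase; each structure is optimised at B3LYP-D3(BJ)/def2-SVP, and the harmonic frequencies are computed on it at the same level; a free energy here means 298.15 K and an ideal gas at 1 atm for every molecule.

In electronic energy the calculation gives 35.0 kcal/mol for the 3-pyridyl member and 37.0 kcal/mol for the propyl member: the two lie 2.0 kcal/mol apart, and the 3-pyridyl member has the lower barrier.

The barriers in free energy are 34.4 kcal/mol for the 3-pyridyl member and 36.9 kcal/mol for the propyl member, a gap of 2.5 kcal/mol with the 3-pyridyl member as the lower.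

The change from electronic energy to free energy moves the 3-pyridyl member's barrier by -0.6 kcal/mol and the propyl member's by -0.1 kcal/mol; the propyl member's barrier less the 3-pyridyl member's makes a gap of +2.0 kcal/mol before the change and of +2.5 kcal/mol after, a move of 0.5 kcal/mol.

Over 196 counted pairs, made of 185 reactions of this class, a barrier's move has a median size of 0.4 kcal/mol, a gap's move one of 0.5 kcal/mol, and eight of ten gaps move by no more than 0.9 kcal/mol; where the gap is called in electronic energy, in 127 pairs, the order holds in free energy in 105, turns in none and is too close to call in 22; this pair is one of those counted.

Should a further pair of this class come up, the gap in electronic energy stands for the gap in free energy, give or take 0.9 kcal/mol in eight cases of ten; a single barrier moves no further here than a gap: 0.4 kcal/mol in the median against 0.5 kcal/mol; these numbers leave aside how near the harmonic treatment comes to the truth.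

With 0.5 kcal/mol, the move of this pair's gap lies within the allowance of 0.9 kcal/mol; the order of the two holds, with the 3-pyridyl member the lower in electronic energy as in free energy.

How often such an estimate holds was counted on some computed cases of the class; for further cases it may hold less often.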